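I look at the drawn step before anything else: `C=C(C(=O)C(F)(F)F)/[CH:8]=[CH:2]\[CH:7]=[CH:5]/[CH3:1]>>C=C(C(=O)C(F)(F)F)[CH2:8]/[CH:2]=[CH:7]\[CH:5]=[CH2:1]`. C1 is the methyl carbon at the end of the chain, and it carries H1. C1 is bonded to C5, and C5 is double-bonded to C7. C7 is singly bonded to C2, and C2 is double-bonded to C8. C8 is bonded to a carbon that bears a methylene end and the trifluoromethyl ketone.

Now I commit to the bond changes. H1-C8 forms and H1-C1 breaks. C1-C5 rises to a double bond, and so does C7-C2. C5-C7 drops to a single bond, and so does C2-C8.

As drawn, from left to right, this step is a [1,5]-sigmatropic hydrogen shift.

What should the energies look like from the structures alone? The forecaster reasoned that the long conjugation of the reactant would be cut once C8 became saturated. It expected an internal double bond bearing the methyl to give way to a terminal alkene. The forecaster concluded that both changes would push the step uphill. The forecaster thought the partly broken H1-C1 bond would make the climb costly. It reasoned that the ketone might ease the climb a little by stabilizing negative character at C8. It argued that the uphill balance would raise the barrier again.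

Now I need an energy scale. The level is ωB97M-V/def2-TZVP//B3LYP-D3(BJ)/def2-SVP in the gas phase, the energies are given in electronic energy and a barrier is counted from the reactant at its lowest located minimum, unless something else is named.

I start from the bare saddle point, with a barrier of 38.6 kcal/mol at ωB97M-V/def2-TZVP//B3LYP-D3(BJ)/def2-SVP in the gas phase, in electronic energy, above the reactant at its lowest located minimum. The blind forecast of 35.0 kcal/mol for the barrier in electronic energy above the reactant at its lowest located minimum at ωB97M-V/def2-TZVP//B3LYP-D3(BJ)/def2-SVP in the gas phase turned out 3.6 kcal/mol too low.

Next I add zero-point energy and write down a barrier of 35.7 kcal/mol at ωB97M-V/def2-TZVP//B3LYP-D3(BJ)/def2-SVP in the gas phase, in electronic energy with zero-point energy, above the reactant at its lowest located minimum.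

The enthalpy of activation is the enthalpy difference between saddle point and reactant: electronic energy plus zero-point energy, thermal energy and the pressure-volume term.

For that kind of energy I note a barrier of 34.9 kcal/mol at ωB97M-V/def2-TZVP//B3LYP-D3(BJ)/def2-SVP in the gas phase, in enthalpy, above the reactant at its lowest located minimum. Moving on to free energy, I take a barrier of 36.7 kcal/mol at ωB97M-V/def2-TZVP//B3LYP-D3(BJ)/def2-SVP in the gas phase, in free energy (harmonic, 1 atm), above the reactant at its lowest located minimum. The low modes get their own treatment in a barrier of 36.6 kcal/mol at ωB97M-V/def2-TZVP//B3LYP-D3(BJ)/def2-SVP in the gas phase, in free energy (low modes after Grimme, 1 atm), above the reactant at its lowest located minimum. Changing the standard state, I read a barrier of 36.7 kcal/mol at ωB97M-V/def2-TZVP//B3LYP-D3(BJ)/def2-SVP in the gas phase, in free energy (harmonic, 1 M), above the reactant at its lowest located minimum. With both changes I settle on a barrier of 36.6 kcal/mol at ωB97M-V/def2-TZVP//B3LYP-D3(BJ)/def2-SVP in the gas phase, in free energy (low modes after Grimme, 1 M), above the reactant at its lowest located minimum.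

Where does the step lead? I find a 0.5 kcal/mol reaction energy at ωB97M-V/def2-TZVP//B3LYP-D3(BJ)/def2-SVP in the gas phase, in electronic energy, between the reactant and the product, each at its lowest located minimum. The blind forecast of 6.0 kcal/mol for the reaction energy in electronic energy between the reactant and the product, each at its lowest located minimum at ωB97M-V/def2-TZVP//B3LYP-D3(BJ)/def2-SVP in the gas phase turned out 5.5 kcal/mol too high. I also note a 1.7 kcal/mol reaction energy at ωB97M-V/def2-TZVP//B3LYP-D3(BJ)/def2-SVP in the gas phase, in electronic energy, between the minima at the two ends of the path. I close on a 3.2 kcal/mol reaction energy at B3LYP-D3(BJ)/def2-SVP in the gas phase, in electronic energy, between the minima at the two ends of the path.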